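`CO[C:1]1=[C:3](C=O)[C@H:6]2CC[C@@H:2]1[C:9]2=[O:8]>>CO[C:1]1=[CH:2]CC[CH:6]=[C:3]1C=O.[C-:9]#[O+:8]`

`CO[C:1]1=[C:3](c2ccco2)[C@H:6]2CC[C@@H:2]1[C:9]2=[O:8]>>CO[C:1]1=[CH:2]CC[CH:6]=[C:3]1c1ccco1.[C-:9]#[O+:8]`

The pair shown is made of two reactions of a single class: from left to right as drawn, a cheletropic loss of carbon monoxide from a cyclic ketone to a diene each time.

Single change between the two structures: the group on C3, a formyl group in the formyl member and a 2-furyl group in the 2-furyl member. Everything else in these notes goes for both members.

Left-hand side: one molecule, a bicyclic ketone. Its six-membered carbon ring is spanned by a one-carbon bridge, and that bridge is a carbonyl group. In labels, C9 carries O8 and is bonded to the ring carbons C2 and C6, and the ring double bond is C3-C1.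

Right-hand side: two molecules, a ring diene that carries the group, and carbon monoxide, made up of C9 and O8.

Gone on the right: C6-C9 and C2-C9, the two bonds that tie the bridge to the ring. Two bonds break, and no new link appears between atoms that were unconnected on the left. C6-C3 rises to a double bond, and C1-C2 rises to a double bond. C3-C1 drops to a single bond. C9-O8, a double bond in the ketone, is a triple bond in carbon monoxide.

Where the group stands: on C3 on each side. That puts it on an atom whose bonds change, and next to C6, one of the two carbons bonded to C9 on the left. On the right, C3 is an inner carbon of the diene, double-bonded to C6 and single-bonded to C1.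

Gas phase and electronic energy are common to the four reaction energies; both reaction energies are defined alike: the difference between the separate, relaxed molecules of the two sides, with the left-hand side subtracted; at neither level is a structure relaxed again: reactants and products stand as optimised at B3LYP-D3(BJ)/def2-SVP; reaction energies are ranked with their signs, the more negative being the lower, and not ranked at 1.0 kcal/mol or less apart.

At B3LYP/def2-SVP the formyl member shows a reaction energy of 8.3 kcal/mol, the 2-furyl member one of 7.0 kcal/mol; the two differ by 1.3 kcal/mol, with the 2-furyl member the lower.

The formyl member's reaction energy at B3LYP-D3(BJ)/def2-SVP amounts to 12.8 kcal/mol, the 2-furyl member's to 11.0 kcal/mol; the two differ by 1.8 kcal/mol, with the 2-furyl member the lower.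

The 2-furyl member's reaction energy less the formyl member's equals the energy of an exchange on paper, in which the 2-furyl member's reaction runs forwards and the formyl member's backwards.

On going from B3LYP/def2-SVP to B3LYP-D3(BJ)/def2-SVP the reaction energy of the formyl member shifts by +4.5 kcal/mol, the one of the 2-furyl member by +4.0 kcal/mol: the difference goes from -1.3 kcal/mol to -1.8 kcal/mol, a change of 0.5 kcal/mol.

For this class the count runs over 320 pairs, which draw on 264 reactions: signs aside, the median is 3.9 kcal/mol for a reaction energy's shift and 0.2 kcal/mol for a difference's change, and 0.4 kcal/mol bounds the change in eight pairs out of ten; a lower member is named at B3LYP/def2-SVP in 192 pairs; at B3LYP-D3(BJ)/def2-SVP that member stays lower in 178, gives way in none, and the call is too close in 14; this pair was itself counted.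

Given a further pair from this class, the difference at B3LYP-D3(BJ)/def2-SVP can be put equal to the one at B3LYP/def2-SVP, a rule that is off by 0.4 kcal/mol or less eight times out of ten; in 178 of the 192 ranked pairs the lower member stays the same; the 0.2 kcal/mol of a difference compares with 3.9 kcal/mol for a reaction energy on its own: at least double; the counts compare one setting with the other and give no verdict on either level.

Carried over unchanged, this pair's difference would be off by 0.5 kcal/mol, outside the 0.4 kcal/mol allowed; the 2-furyl member stays the lower member, at B3LYP/def2-SVP and at B3LYP-D3(BJ)/def2-SVP.

How often such an estimate holds was counted on some computed cases of the class; for further cases it may hold less often.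

B3LYP-D3(BJ)/def2-SVP puts the reaction energies too high: on the same geometries ωB97M-V/def2-TZVP gives +7.5 kcal/mol for the formyl member and +7.2 kcal/mol for the 2-furyl member. By those values the two reaction energies are too close to rank.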